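Student: What happens in `[CH:9]#[N+:1][O-:7].COC(=O)[C:6](OC(C)=O)=[CH2:5]>>COC(=O)[C@:6]1(OC(C)=O)[CH:9]=[N:1][O:7][CH2:5]1`, and how high is its barrier?

Tutor: Let us read the two structures before any energy comes in. The small partner is a chain of three heavy atoms. C9 carries one hydrogen and is joined to N1 by a triple bond, N1 bears a formal positive charge, and O7, on a single bond to N1, bears a formal negative charge. Nothing but that one hydrogen sits on this chain. The other partner is an alkene with two unequal ends. C5 is a methylene end with two hydrogens. C6 carries two groups and no hydrogen: a methyl ester, attached through its carbonyl carbon, and an acetoxy group, attached through its oxygen.

Now set the product beside these two. Its ring runs C6, C9, N1, O7, C5 and back to C6: five atoms. Two bonds are new: C9-C6 forms and O7-C5 forms. The carbon end of the small partner has gone to the substituted alkene carbon, and its oxygen end to the methylene end. C9-N1 drops to a double bond, and C6-C5 drops to a single bond. N1 and O7 carry no formal charge in the product, and C9 keeps its hydrogen. C6 keeps both its ester and its acetoxy group and is now a ring carbon with four different groups on it, drawn as a stereocentre. All these changes belong to one step, and at its saddle point the reacting atoms form a ring of five atoms, with the methyl ester's carbonyl group turned s-cis to the reacting C6-C5 double bond. The question of height therefore concerns this one saddle point.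

No structure was relaxed in a solvent: each number there rests on single points at the gas-phase geometries and is set against the gas phase; energies are electronic, at B3LYP-D3(BJ)/def2-SVP, the barrier counted from the complex of the two partners; 0.5 kcal/mol or less counts as about the same. The calculation gives this step a barrier of 19.2 kcal/mol in the gas phase. In the conductor-like model acetonitrile raises the barrier by 0.9 kcal/mol and toluene raises it by 0.5 kcal/mol: the second counts as about the same as in the gas phase. In SMD acetonitrile raises the barrier by 0.2 kcal/mol and toluene raises it by 0.2 kcal/mol: both count as about the same as in the gas phase. For acetonitrile SMD leaves the barrier 0.7 kcal/mol below the conductor-like model's, the larger of the two gaps between the models. By charge is meant the IAO charge. The labelled atoms are C9, N1 and O7 of the small partner and C5 and C6 of the alkene, and at them C9-C6 and O7-C5 form, C9-N1 drops to a double bond and C6-C5 drops to a single bond. The labelled atoms bear 0.36 e less charge, whatever its sign, at the transition state than at the reactant end of the path. Take 100 steps computed alike whose labelled atoms bear over 0.10 e less charge, signs aside, at the transition state: acetonitrile in the conductor-like model lowers the barrier in 31 of them, leaves it about the same in 36 and raises it in 33; this step is among the 33 with the higher barrier; in SMD acetonitrile leaves this step's barrier about the same.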